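`COC(=O)O[C:5]1=[CH:3][CH:2]=[CH:7][S:8][C:4]1(C)C>>COC(=O)O[C:5](/[CH:3]=[CH:2]\[CH:7]=[S:8])=[C:4](C)C`

`C[C:4]1(C)[CH:5]=[CH:3][CH:2]=[CH:7][S:8]1>>C[C:4](C)=[CH:5]/[CH:3]=[CH:2]\[CH:7]=[S:8]`

The two reactions shown share their class: either one, taken from left to right as drawn, is a six-electron ring opening of a 2H-thiopyran, in which the bond from sulfur to the saturated ring carbon breaks, to an open-chain thiocarbonyl compound with a cis middle double bond.

Both reactions share one skeleton. Each left-hand side is a six-membered ring with one sulfur atom in it, and each right-hand side is an open chain. In the methoxycarbonyloxy member and the hydrogen member alike, the ring runs S8, C4, C5, C3, C2, C7 and back to S8, and C4 is the saturated carbon, carrying two methyl groups. The left-hand side has its double bonds at C5-C3 and C2-C7. One bond breaks, S8-C4, and that opens the ring: the chain has sulfur at one end and C4 at the other. C5-C3 and C2-C7 drop to single bonds. C4-C5, C3-C2 and S8-C7 rise to double bonds, and these three are the double bonds of the right-hand side. The one group that changes stands on C5, on both sides of the reaction. The methoxycarbonyloxy member has its methoxycarbonyloxy group there, joined through an oxygen atom, and the hydrogen member has a hydrogen atom. C5 is itself an atom whose bonds change, and it is the direct neighbour of C4, the carbon whose bond to sulfur breaks.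

The four reaction energies are electronic energies, computed at B3LYP-D3(BJ)/def2-SVP; lower means more negative or less positive, and a lower member is named only where the two differ by more than 1.0 kcal/mol; a reaction energy is, for both members, the difference between the reactant and the product, each at its lowest located minimum, left-hand side subtracted from right-hand side; the structures of reactants and products were optimised once, in the gas phase, and both media use them.

The methoxycarbonyloxy member's reaction energy in the gas phase amounts to 12.2 kcal/mol, the hydrogen member's to 10.9 kcal/mol; the hydrogen member's reaction energy is the lower of the two, by 1.3 kcal/mol.

The methoxycarbonyloxy member has a reaction energy of 9.1 kcal/mol in a conductor-like polarizable continuum model of acetonitrile, the hydrogen member one of 8.2 kcal/mol: too close to call, the difference being 0.9 kcal/mol.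

Run the hydrogen member's reaction forwards and the methoxycarbonyloxy member's backwards, on paper: the energy of that exchange is the hydrogen member's reaction energy less the methoxycarbonyloxy member's.

Between the gas phase and the conductor-like model of acetonitrile the shifts in reaction energy are -3.1 kcal/mol for the methoxycarbonyloxy member, -2.7 kcal/mol for the hydrogen member; the difference between the two changes by 0.4 kcal/mol, from -1.3 kcal/mol to -0.9 kcal/mol.

For 222 pairs from 205 reactions of the class, one reaction energy shifts by 1.5 kcal/mol and a pair's difference by 0.6 kcal/mol (median sizes); in eight pairs out of ten the difference changes by 1.3 kcal/mol at most; a lower member is named in the gas phase in 181 pairs; in the conductor-like model of acetonitrile that member stays lower in 173, gives way in none, and the call is too close in 8; this pair was itself counted.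

On a further pair from this class, estimate the difference in the conductor-like model of acetonitrile by the one in the gas phase; eight times out of ten the two lie within 1.3 kcal/mol; of the 181 ranked pairs the ranking survives in 173; the 0.6 kcal/mol of a difference compares with 1.5 kcal/mol for a reaction energy on its own: at least double; agreement between the two settings is counted; the accuracy of the continuum model is a separate matter.

This pair: a change of 0.4 kcal/mol in the difference, within the 1.3 kcal/mol that covers eight pairs in ten; and a ranking is possible in the gas phase (the hydrogen member lower) but not in the conductor-like model of acetonitrile.

How often such an estimate holds was counted on some computed cases of the class; for further cases it may hold less often.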